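Look at the step as drawn, class: `Clc1ccccc1[C:3]#[N+:6][N-:2][C:1](C1CC1)=[O:7]>>Clc1ccccc1-[c:3]1[o:7][c:1](C2CC2)[n:2][n:6]1`. What sits on the atoms that react? C3 carries a benzene ring with a chlorine on the ring carbon next to the point of attachment. C1 carries a cyclopropyl group and the oxygen O7. Walk along the chain from C1 through N2 and N6 to C3, and you pass a formal minus on N2 and a formal plus on N6. What has to happen on the way to the right-hand side? The new bond C3-O7 forms, N2-C1 rises to a double bond, C3-N6 drops from a triple to a double bond, and C1-O7 drops to a single bond. The product holds a five-membered ring of O7, C1, N2, N6 and C3. As drawn, from left to right, this step is a ring closure of an N-acyl nitrile imine to a 1,3,4-oxadiazole.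

Where were the structures found? The saddle point and the minima on both sides were optimised at B3LYP-D3(BJ)/def2-SVP in gas phase, and every other level here is a single point on those geometries. So you have two questions. How high is the barrier at each level, and how far does the number differ from one level to the next?

Before any number, fix the convention: unless the sentence names something else, read every energy as electronic energy at B3LYP-D3(BJ)/def2-SVP in the gas phase and every barrier as measured from the reactant at its lowest located minimum. Start where the geometry was found: the calculation gives a barrier of 7.7 kcal/mol at B3LYP-D3(BJ)/def2-SVP in the gas phase, in electronic energy, above the reactant at its lowest located minimum. The sibling level in the same basis set yields a barrier of 9.2 kcal/mol at B3LYP/def2-SVP//B3LYP-D3(BJ)/def2-SVP in the gas phase, in electronic energy, above the reactant at its lowest located minimum. The next single point brings a barrier of 9.6 kcal/mol at M06-2X/def2-TZVP//B3LYP-D3(BJ)/def2-SVP in the gas phase, in electronic energy, above the reactant at its lowest located minimum. Of the two remaining single points, the first supplies a barrier of 8.2 kcal/mol at ωB97X-D/def2-SVP//B3LYP-D3(BJ)/def2-SVP in the gas phase, in electronic energy, above the reactant at its lowest located minimum. The second supplies a barrier of 8.1 kcal/mol at ωB97X-D/def2-TZVP//B3LYP-D3(BJ)/def2-SVP in the gas phase, in electronic energy, above the reactant at its lowest located minimum.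

And the energy of the whole step, from the open chain to the ring? The geometry's own level brings a reaction energy of -28.0 kcal/mol at B3LYP-D3(BJ)/def2-SVP in the gas phase, in electronic energy, between the reactant and the product, each at its lowest located minimum, and its sibling brings a reaction energy of -26.5 kcal/mol at B3LYP/def2-SVP//B3LYP-D3(BJ)/def2-SVP in the gas phase, in electronic energy, between the reactant and the product, each at its lowest located minimum. The remaining single points bring a reaction energy of -33.2 kcal/mol at M06-2X/def2-TZVP//B3LYP-D3(BJ)/def2-SVP in the gas phase, in electronic energy, between the reactant and the product, each at its lowest located minimum, a reaction energy of -34.0 kcal/mol at ωB97X-D/def2-SVP//B3LYP-D3(BJ)/def2-SVP in the gas phase, in electronic energy, between the reactant and the product, each at its lowest located minimum and a reaction energy of -33.2 kcal/mol at ωB97X-D/def2-TZVP//B3LYP-D3(BJ)/def2-SVP in the gas phase, in electronic energy, between the reactant and the product, each at its lowest located minimum.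

Now set the barriers side by side, in the same order. What does the dispersion term do? At B3LYP-D3(BJ)/def2-SVP, in electronic energy, the D3(BJ) dispersion term lowers the barrier, counted from the reactant at its lowest located minimum, by 1.5 kcal/mol. And the next single point, held against the geometry's own level? From B3LYP-D3(BJ)/def2-SVP to M06-2X/def2-TZVP//B3LYP-D3(BJ)/def2-SVP the barrier, counted from the reactant at its lowest located minimum, rises by 1.9 kcal/mol; both barriers are in electronic energy in the gas phase. Take the next one in the row. From B3LYP-D3(BJ)/def2-SVP to ωB97X-D/def2-SVP//B3LYP-D3(BJ)/def2-SVP the barrier, counted from the reactant at its lowest located minimum, moves by 0.5 kcal/mol: the two values count as about the same; both barriers are in electronic energy in the gas phase. For the final single point, from B3LYP-D3(BJ)/def2-SVP to ωB97X-D/def2-TZVP//B3LYP-D3(BJ)/def2-SVP the barrier, counted from the reactant at its lowest located minimum, moves by 0.4 kcal/mol: the two values count as about the same; both barriers are in electronic energy in the gas phase.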